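Start with the groups, as you can read them off the drawing: a methyl group sits at one end of the reacting stretch of this chain, and an amino group sits at the other. Take the step as drawn: `C/[CH:5]=[N:7]/[CH:6]=[N:3]/N>>C[CH:5]1[N:3](N)[CH:6]=[N:7]1`. What is called its class here: steps of two public data sets, computed anew, whose bonds form, break and change in order between the same elements and in the same pattern as this one's.

What is the reactant? It is an open chain with no ring in it. Walk along it from the methyl group. The methyl carbon is bonded to C5, and C5 also bears one hydrogen. C5 is double-bonded to N7. N7 is single-bonded to C6, and C6 bears one hydrogen as well. C6 is double-bonded to N3, and N3 carries the amino group through a nitrogen-nitrogen single bond. You are looking at two carbon-nitrogen double bonds linked through one single bond, with four reacting atoms in a row: C5, N7, C6, N3. N7 bears no group of its own, just its two neighbours in the chain.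

Which bonds must change? Look at the two ends of that row of four. C5 and N3 share no bond in the reactant, and in the product they do: C5-N3 forms. C5-N7 drops to a single bond. C6-N7 rises to a double bond. C6-N3 drops to a single bond. Does anything break? Every connection of the reactant survives the step, and the methyl group, the amino group and both hydrogens stay on the atoms that carried them.

What is new in the product, `C[CH:5]1[N:7]=[CH:6][N:3]1N`? It holds a four-membered ring of C5, N3, C6 and N7. C5 now bears the methyl group, one hydrogen and two ring nitrogens, and N3 bears the amino group and two ring carbons.

On geometries from B3LYP-D3(BJ)/def2-SVP throughout: electronic energies in the gas phase, with barriers from the minimum at the reactant end of the path. From M06-2X/def2-TZVP to ωB97M-V/def2-TZVP this step's barrier goes from 35.0 kcal/mol to 33.4 kcal/mol: by -1.6 kcal/mol. For that change the class's median is -1.9 kcal/mol over 33 steps computed alike; eight of ten lie between -2.3 kcal/mol and -1.4 kcal/mol; this step lies inside that span. For a next step of this class computed alike: add the class's median to the barrier at M06-2X/def2-TZVP and allow for 0.5 kcal/mol: in eight of ten or more of these steps the sum lay that near the barrier at ωB97M-V/def2-TZVP. For this step too the sum came within the allowance: 33.1 kcal/mol, 0.3 kcal/mol from its barrier at ωB97M-V/def2-TZVP; with nothing added the two barriers lie 1.6 kcal/mol apart; this step is one of the 33 steps counted.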